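How do I read these two reactions side by side, starting from nothing but the drawings?

Start by writing both down as drawn: the first reaction is `[CH4:9].N=[C:8]=[N:13][CH:6]=[CH2:1]>>[H]/N=[C:8](\[N:13]=[CH:6]/[CH3:1])[CH3:9]`, and the second reaction is `C=[CH:12][NH:2]C.N[CH:11]=[O:4]>>C=[CH:12][O:4][CH:11](N)[NH:2]C`.

Take the first reaction and ask what goes in. Methane brings a carbon with four hydrogens and nothing else: C9 is its carbon, and H9 is the hydrogen that moves. Its partner is a vinyl carbodiimide, and it pays to read that one slowly, atom by atom. C1 is the methylene end of the vinyl group, and C6 is the vinyl carbon that bears one hydrogen. C1 and C6 share a double bond. C6 is singly bonded to N13. N13 and C8 share a double bond, and C8 carries another double bond, to an unlabelled nitrogen with one hydrogen on it.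

Now count what changes, one bond at a time. The C9-H9 bond breaks. Its two ends go to opposite ends of the chain C8, N13, C6, C1: the C9-C8 bond forms at one end of that chain and the C1-H9 bond forms at the other. That makes two bonds formed and one broken. Inside the chain the bonding shifts: C8-N13 drops to a single bond, C6-N13 rises to a double bond, and C1-C6 drops to a single bond. Walk around the reacting atoms C9, H9, C1, C6, N13 and C8, and you have the ring of six atoms of the transition state.

Then read the product. C8 now holds a methyl group built from C9, keeps its double bond to the unlabelled nitrogen, and is singly bonded to N13. N13 is double-bonded to C6, and C1 has become a methyl group on C6. The vinyl group of the start is gone, and a carbon-carbon bond joins the methane carbon to the chain.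

All barriers here stand at ωB97M-V/def2-TZVP on geometries from B3LYP-D3(BJ)/def2-SVP in the gas phase; each barrier is counted from the separated molecules. A frequency calculation at B3LYP-D3(BJ)/def2-SVP gives the zero-point and thermal terms; the temperature is 298.15 K. From electronic energy to free energy, the first reaction's barrier in kcal/mol reads 60.4 (electronic energy), 60.5 (zero-point energy added), 58.9 (enthalpy), 70.2 (free energy, harmonic, 1 atm), 68.3 (free energy, low modes after Grimme, 1 M).

Turn now to the formamide drawing, and go through it the same way. The amine partner has its nitrogen at N2, which carries a hydrogen, a methyl group and a vinyl group. C12 is the vinyl carbon bonded to N2. In formamide, C11 is the carbonyl carbon: it bears an amino group and a hydrogen, and it shares a double bond with O4.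

Again count bond by bond. The N2-C12 bond breaks. The N2-C11 bond forms, and the C12-O4 bond forms, which again makes two bonds formed and one broken. C11-O4 drops to a single bond. The reacting atoms N2, C11, O4 and C12 make a ring of four atoms at the transition state.

In the product, C11 bears the amino group, its hydrogen, N2 and O4. The vinyl group has moved from nitrogen to oxygen and stands on O4 whole, with its double bond in place, while N2 keeps its hydrogen and its methyl group. The carbonyl group of the start is gone.

Lay the two drawings next to each other for a moment. Each holds a vinyl group on a nitrogen. In each, a single bond splits and its two ends attach at separate atoms of the partner. The methane drawing rebuilds its vinyl group into a methyl group on an imine carbon, and the formamide drawing carries its vinyl group across intact.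

From electronic energy to free energy, the second reaction's barrier in kcal/mol reads 58.2 (electronic energy), 59.9 (zero-point energy added), 58.8 (enthalpy), 72.2 (free energy, harmonic, 1 atm), 70.6 (free energy, low modes after Grimme, 1 M).

Moving the standard state from 1 atm to 1 M lowers both free-energy barriers by 1.9 kcal/mol at 298.15 K (RT ln 24.46): in each reaction two molecules become one saddle point. Apart from the standard state, the last step moves the first reaction's barrier by about 0.0 and the second's by about +0.2 kcal/mol: the low modes' treatment after Grimme.

Look once more at where the bonds to hydrogen stand in the drawings. In the methane drawing, C9-H9 breaks and C1-H9 forms. In the formamide drawing, the changing bonds around N2, C11, O4 and C12 all join heavy atoms, and the hydrogen on N2 stays in place.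

Side by side, one or more of the bonds that form or break in the first reaction end at a hydrogen atom, in the second reaction none does; both start from two molecules and end as one; the two are paired because their electronic barriers lie within 5.0 kcal/mol, their heavy atoms within three, they share no molecule and are not of one class. In electronic energy the first reaction's barrier is the higher by 2.2 kcal/mol; in free energy (low modes after Grimme, 1 M) the second reaction's is, by 2.3 kcal/mol: the order has turned round. Step by step, the first reaction's barrier less the second's changes by -1.6 with zero-point energy, by -0.5 on the way to enthalpy, by -2.1 on the way to free energy and by -0.3 kcal/mol in the last step; a plus raises the first reaction's barrier against the second's. No other step moves the gap as far as the step to free energy does; that step leads in 42 of every 100 pairs of this kind (a hydrogen at the changing bonds in one reaction alone; both from two molecules to one) chosen as this one is, computed alike, in which one step leads at all. Going from enthalpy to free energy (harmonic, 1 atm) moves the second reaction's barrier by +13.4 and the first reaction's by +11.3 kcal/mol: the second reaction's step is the higher by 2.1 kcal/mol. The first reaction: translation +10.0, rotation +2.4, vibrations -1.1 kcal/mol: together the step of +11.3 kcal/mol from enthalpy to free energy (harmonic, 1 atm). The second reaction's step from enthalpy to free energy (harmonic, 1 atm), +13.4 kcal/mol, by its parts: +10.6 from translation, +5.2 from rotation, -2.4 kcal/mol from vibrations. The gap between the two steps comes from the motion of whole molecules (translation and rotation), 3.4 kcal/mol; 1.3 kcal/mol of it is taken back by the vibrations; in 82 of 100 pairs of this kind in which this step leads the larger of the two differences comes from the motion of whole molecules. In this pair, as in 67 of 100 of its kind, the lower zero-point step is that of the reaction with a hydrogen among the atoms whose bonds form or break; here every pair of the kind is counted, whichever step leads, and only the two zero-point steps are compared.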